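`COB(OC)[C:11]1=[CH:8][C@H:7]2[O:4][C:5](=O)[C@:3]1(F)[CH:9]=[CH:1]2>>O=[C:5]=[O:4].COB(OC)[c:11]1[c:3](F)[cH:9][cH:1][cH:7][cH:8]1`

`COc1ccc([C:11]2=[CH:8][C@@H:7]3[O:4][C:5](=O)[C@@:3]2(F)[CH:9]=[CH:1]3)cc1>>O=[C:5]=[O:4].COc1ccc(-[c:11]2[c:3](F)[cH:9][cH:1][cH:7][cH:8]2)cc1`

The two reactions drawn here belong to one class: read from left to right, each is a retro-Diels-Alder loss of carbon dioxide from the bicyclic adduct of a 2-pyrone and an alkyne.

The dimethoxyboryl member and the 4-methoxyphenyl member share one bicyclic skeleton. Its bridgehead carbons are C3, which carries fluorine, and C7, which carries hydrogen. Three two-atom bridges join them: the lactone bridge O4-C5, with C5 bonded to C3 and O4 bonded to C7; the carbon pair joined by the double bond C11-C8, with C11 bonded to C3 and C8 bonded to C7; and the carbon pair joined by the double bond C9-C1, with C9 bonded to C3 and C1 bonded to C7. In both reactions two bonds break, C3-C5 and C7-O4, and none forms. The lactone bridge leaves as carbon dioxide: O4-C5 rises to a double bond, beside the carbonyl oxygen on C5. The carbons C3, C11, C8, C7, C1 and C9 stay bonded in their six-membered ring, which is drawn as a benzene ring in the product, with fluorine still on C3.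

The one group that is changed sits on C11. In the dimethoxyboryl member, C11 carries a boron atom bearing two methoxy groups; in the 4-methoxyphenyl member, it carries a phenyl ring with a methoxy group para to the point of attachment. C11 is the end of neither breaking bond, and it is the direct neighbour of C3, which loses C3-C5. Besides carbon dioxide, the dimethoxyboryl member gives a fluorobenzene with the dimethoxyboryl group on the ring carbon next to fluorine, and the 4-methoxyphenyl member gives a fluorobenzene with the 4-methoxyphenyl group at that position.

One set of geometries, from B3LYP-D3(BJ)/def2-SVP, serves both kinds of energy, and the harmonic frequencies come from there too; for either member a barrier is the height above the reactant at its lowest located minimum; the level and the medium stay the same throughout: B3LYP-D3(BJ)/def2-SVP, in the gas phase; no lower barrier is named where the two lie within 1.0 kcal/mol; for the free energies every molecule counts as an ideal gas at 1 atm and 298.15 K.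

The barriers in electronic energy are 13.3 kcal/mol for the dimethoxyboryl member and 11.8 kcal/mol for the 4-methoxyphenyl member: the 4-methoxyphenyl member has the lower barrier, by 1.5 kcal/mol.

For the dimethoxyboryl member the barrier in free energy is 11.4 kcal/mol, for the 4-methoxyphenyl member it is 10.2 kcal/mol; the gap is 1.2 kcal/mol, and the lower barrier is the 4-methoxyphenyl member's.

From electronic energy to free energy the dimethoxyboryl member's barrier moves by -1.9 kcal/mol and the 4-methoxyphenyl member's by -1.6 kcal/mol; the gap between the two, counted as the 4-methoxyphenyl member's barrier less the dimethoxyboryl member's, changes from -1.5 kcal/mol to -1.2 kcal/mol, by 0.3 kcal/mol.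

Taking the counted pairs of the class together, 329 pairs of 247 reactions, the median size of a barrier's move is 1.9 kcal/mol, that of a gap's move 0.2 kcal/mol; 0.4 kcal/mol or less is the move of eight gaps in ten; where the gap is called in electronic energy, in 129 pairs, the order holds in free energy in 103, turns in none and is too close to call in 26; this pair is among those counted.

Should a further pair of this class come up, the estimate of the gap in free energy is the gap in electronic energy, to within 0.4 kcal/mol in eight cases of ten; the barriers themselves move at least twice as far: 1.9 kcal/mol in the median against 0.2 kcal/mol; none of these numbers says how accurate the harmonic treatment is.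

The gap of this pair moves by 0.3 kcal/mol, which lies within the 0.4 kcal/mol that covers eight cases of ten; and the order stands: the lower barrier is the 4-methoxyphenyl member's in electronic energy and in free energy.

How often such an estimate holds was counted on some computed cases of the class; for further cases it may hold less often.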